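Which bonds change in this step, and how hard is it to climb: `C(N(C(c1cc(c(Cl)cc1Cl)S(=O)(N1CCOCC1)=O)=O)c1[c:9]c(c(c(c1)Cl)F)Cl)[CH:2]=[CH2:6]>>Clc1cc(Cl)c(cc1S(=O)(N1CCOCC1)=O)C(N1c2[c:9]([CH2:6][CH:2]C1)c(c(F)c(Cl)c2)Cl)=O`?

Look at the neighbours of the reacting atoms. In the reactant C9 is a ring carbon that bears the radical, flanked by a carbon with a chlorine and a carbon with the amide nitrogen. That nitrogen also carries the acyl group and the allyl group, whose inner carbon C2 and methylene end C6 form the alkene. C6-C9 forms and C6-C2 becomes single. In the product the radical sits on C2.

In kind, the step is a six-membered ring closure by an aryl radical onto an allyl group.

What would one expect from these structures? The forecaster reasoned that an aryl radical was very reactive and poorly stabilised. It argued that trading a pi bond for a carbon-carbon sigma bond would release much energy. The transition state should therefore be early, with a long forming bond. Addition to an unhindered terminal alkene carbon should in itself cost little. The tether would have to bend for C6 to reach the radical orbital, and the forecaster thought this would add to the barrier. The chlorine next to C9 should hinder the approach mildly, while the electron-poor ring should help slightly.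

Now, how far apart are C6 and C9 in the transition structure? The computed structure shows a C6-C9 length of 2.40 Å at the saddle point. The guess of 2.30 Å for C6-C9 came out 0.10 Å too short. The alkene bond of the allyl group shows C6-C2 measuring 1.32 Å at the reactant end of the path and C6-C2 at 1.34 Å in the transition structure. Next comes C6-C9 at 1.51 Å at the path's product end, beside C6-C2 of length 1.49 Å at the product end of the path.

How high is the climb, then? Barriers count from the minimum at the start of the path, as gas-phase electronic energy. OrbMol v2 (a neural network potential) produced both energies and geometries. The calculation gives the step a barrier of 1.5 kcal/mol. The blind guess of 8.0 kcal/mol for the barrier was 6.5 kcal/mol too high. The step then comes with a -43.1 kcal/mol reaction energy, from one end of the path to the other. One starting conformer lies behind the barrier. The potential stands in for ωB97M-V with def2-TZVPD.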